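`CCO[C@@H:7]1[CH:3]=[C:2](C)[O:8]1`

The bonds that change are O8-C7, O8-C2, C3-C7 and C2-C3, all four of them in the reaction as drawn: `CCO[C@@H:7]1[CH:3]=[C:2](C)[O:8]1>>CCO/[CH:7]=[CH:3]\[C:2](C)=[O:8]`. O8-C7 is the one bond that breaks, and no bond forms between atoms that were unconnected. O8-C2 rises to a double bond, C3-C7 rises to a double bond, and C2-C3 drops to a single bond. As drawn, from left to right, this step is a four-electron ring opening of a 2H-oxete.

What can the drawing alone establish? The reactant holds a ring of four atoms: C7, C3, C2 and O8. C7 bears the ethoxy group and one hydrogen, C3 bears one hydrogen, and C2 bears the methyl group. O8 is joined to both C2 and C7. In the open chain on the right, O8 is bonded to C2 alone, as a carbonyl oxygen, and the ethoxy group and the methyl group stay on the atoms that held them. C7 is drawn as a stereocentre in the ring; in the open chain it carries a double bond and is a stereocentre no longer.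

That much is bookkeeping, and it settles nothing about energy. A sceptic needs more than a list of bonds. How high does the path go between its two ends? Where on the path is its highest point? Does it pause at an intermediate on the way? And where does the breaking of O8-C7 reach its midpoint? A drawing answers none of these; each needs a number from the calculation.

Two conventions come in here. What follows is electronic energy at B3LYP-D3(BJ)/def2-SVP in the gas phase wherever nothing else is named, with each barrier counted from the minimum at the reactant end of the path. For the bonds, the bond orders are of Wiberg's kind, in the IAO basis.

The bond to keep in view is O8-C7, the one that breaks. Its length and its order can be read at a point on the climb. In the calculation, 22% into the stretch of the path in which the bonds change, the electronic energy at B3LYP-D3(BJ)/def2-SVP in the gas phase stands at 7.6 kcal/mol above the minimum at the reactant end of the path; O8-C7 is 1.76 Å long (bond order 0.67).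

Next comes the highest point of the path. What does it cost to reach it? The climb comes out as a barrier of 17.3 kcal/mol in electronic energy above the minimum at the reactant end of the path at B3LYP-D3(BJ)/def2-SVP in the gas phase. Set beside it is a barrier of 21.0 kcal/mol in electronic energy above the minimum at the reactant end of the path at ωB97M-V/def2-TZVP//B3LYP-D3(BJ)/def2-SVP in the gas phase. How far along does that top lie? The transition state comes at 68% of the stretch of the path in which the bonds change. Judged by how far the bond changes have come, the transition state is late. Is there a stop anywhere between the two ends? The path has a single stage.

Now the breaking bond again: at what place along the stretch does O8-C7 pass its midpoint? O8-C7 is half changed at 55% of the stretch of the path in which the bonds change.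

Beyond the top, the sceptic looks once more at the breaking bond and asks what is left of it. There, on the computed path, 95% into the stretch of the path in which the bonds change, the electronic energy at B3LYP-D3(BJ)/def2-SVP in the gas phase stands at 10.5 kcal/mol above the minimum at the reactant end of the path; O8-C7 is 2.31 Å long (bond order 0.11). At 95% of that stretch the path is not yet at its end: the energy there lies 35.7 kcal/mol above the minimum at the product end of the path. For the step as a whole, the calculation gives a reaction energy of -25.2 kcal/mol in electronic energy between the minima at the two ends of the path at B3LYP-D3(BJ)/def2-SVP in the gas phase.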